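Read the starting material `F[C:4]([CH2:3][O:9][CH:8]=[CH2:2])=[CH2:1]` from the atoms that react. C4 carries the fluorine and is doubly bonded to the methylene end C1. On its other side C4 holds the methylene C3, which is tied through O9 to a vinyl group, C8 and its terminal carbon C2. So the molecule is a chain of six atoms, C1, C4, C3, O9, C8, C2, with a double bond at each end and an ether oxygen in the middle.

To reach `F[C:4](=[CH2:3])[CH2:1][CH2:2][CH:8]=[O:9]`, the two chain ends join: C2-C1 forms. In the same step O9-C3 breaks. The double bonds move over by one place. C8-O9 rises to a double bond, giving the aldehyde, and C3-C4 rises to a double bond, so the fluorine still stands on an alkene carbon in the product. C2-C8 drops to a single bond, and C4-C1 drops to a single bond. At the saddle point the reacting atoms form a ring of six atoms, in a chair shape. The geometries of the saddle point and of both minima were optimised at B3LYP-D3(BJ)/def2-SVP; all other levels are single points on those structures.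

How high is the climb, and what does the step give back? A word on bookkeeping comes before any energy: barriers are counted from the reactant at its lowest located minimum; unless something else is named they are given in electronic energy, in the gas phase, at B3LYP-D3(BJ)/def2-SVP. At the geometry's own level the calculation finds a barrier of 30.0 kcal/mol in electronic energy above the reactant at its lowest located minimum at B3LYP-D3(BJ)/def2-SVP in the gas phase. For the whole step it returns a reaction energy of -19.3 kcal/mol in electronic energy between the separate, relaxed molecules of the two sides at B3LYP-D3(BJ)/def2-SVP in the gas phase.

What does a chemist read if the paper quotes another level? Start with the same name minus its dispersion term: in electronic energy in the gas phase, the change from B3LYP-D3(BJ)/def2-SVP to B3LYP/def2-SVP//B3LYP-D3(BJ)/def2-SVP raises the barrier, counted from the reactant at its lowest located minimum, by 2.5 kcal/mol. The reaction energy there comes out as a reaction energy of -18.9 kcal/mol in electronic energy between the separate, relaxed molecules of the two sides at B3LYP/def2-SVP//B3LYP-D3(BJ)/def2-SVP in the gas phase.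

Next come the two levels of the second family. With the same basis set as the geometry, in electronic energy in the gas phase, the change from B3LYP-D3(BJ)/def2-SVP to PBE0-D3(BJ)/def2-SVP//B3LYP-D3(BJ)/def2-SVP raises the barrier, counted from the reactant at its lowest located minimum, by 2.8 kcal/mol. With the other basis set, in electronic energy in the gas phase, the change from B3LYP-D3(BJ)/def2-SVP to PBE0-D3(BJ)/def2-TZVP//B3LYP-D3(BJ)/def2-SVP moves the barrier, counted from the reactant at its lowest located minimum, by 1.0 kcal/mol, which counts as about the same.

Two levels remain. For one of them, in electronic energy in the gas phase, the change from B3LYP-D3(BJ)/def2-SVP to ωB97X-D/def2-SVP//B3LYP-D3(BJ)/def2-SVP raises the barrier, counted from the reactant at its lowest located minimum, by 6.7 kcal/mol. For the other, in electronic energy in the gas phase, the change from B3LYP-D3(BJ)/def2-SVP to M06-2X/def2-TZVP//B3LYP-D3(BJ)/def2-SVP raises the barrier, counted from the reactant at its lowest located minimum, by 5.9 kcal/mol, and the step as a whole has a reaction energy of -17.0 kcal/mol in electronic energy between the separate, relaxed molecules of the two sides at M06-2X/def2-TZVP//B3LYP-D3(BJ)/def2-SVP in the gas phase.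

Set side by side for this one saddle point: keeping the structures of the saddle point and of the minima on both sides as B3LYP-D3(BJ)/def2-SVP gave them, the barrier in electronic energy above the reactant at its lowest located minimum in the gas phase is 30.0 kcal/mol at B3LYP-D3(BJ)/def2-SVP, 32.5 kcal/mol at B3LYP/def2-SVP, 35.9 kcal/mol at M06-2X/def2-TZVP, 32.9 kcal/mol at PBE0-D3(BJ)/def2-SVP, 31.0 kcal/mol at PBE0-D3(BJ)/def2-TZVP and 36.7 kcal/mol at ωB97X-D/def2-SVP.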